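`CC/[CH:5]=[N+:2](/C)[CH2-:8].C[C:4](C)=[CH2:3]`

Five atoms make up the ring in which the bonds change in this case: C5, N2 and C8 of one partner, and C3 and C4 of the other. The reaction as drawn is `CC/[CH:5]=[N+:2](/C)[CH2-:8].C[C:4](C)=[CH2:3]>>CC[C@H:5]1[N:2](C)[CH2:8][CH2:3][C:4]1(C)C`. The step drawn here, read from left to right, is a 1,3-dipolar cycloaddition of an azomethine ylide to an alkene. On the left, `[CH2-:8]/[N+:2](C)=[CH:5]\CC` carries a formal positive charge on N2 and a formal negative charge on C8; N2 is double-bonded to C5 and carries a methyl group, and C5 carries an ethyl group. In `[CH2:3]=[C:4](C)C`, the double bond joins C3, a methylene end, to C4, which carries two methyl groups. Two bonds form, C5-C4 and C8-C3. C5-N2 drops to a single bond, and C4-C3 drops to a single bond. The drawn product, `CC[C@H:5]1[N:2](C)[CH2:8][CH2:3][C:4]1(C)C`, is a five-membered ring of one nitrogen and four carbons, uncharged, with the ethyl group on C5, the two methyl groups on C4 and the methyl group on N2.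

What the structures settle is the connectivity; the energies and the distances have to come from the calculation. From these structures three matters stay open: where the transition state lies on the path, how high it stands, and how far the two forming bonds have come there. Throughout, energies are given in electronic energy at B3LYP-D3(BJ)/def2-SVP in the gas phase and a barrier is counted from the complex of the two partners, unless something else is named. Likewise, by bond order is meant the Wiberg bond order in the IAO basis. In the calculation, the path has a single stage.

The distances to watch on the climb are C5-C4 and C8-C3: at 26% of the stretch of the path in which the bonds change, the electronic energy at B3LYP-D3(BJ)/def2-SVP in the gas phase is 6.0 kcal/mol above the complex of the two partners, with C5-C4 at 2.61 Å (bond order 0.17), C8-C3 at 2.55 Å (0.19). Where does the transition state lie? The transition state is reached at 36% of the stretch of the path in which the bonds change. How high does it stand? The calculation gives a barrier of 6.8 kcal/mol above the complex of the two partners, in electronic energy at B3LYP-D3(BJ)/def2-SVP in the gas phase. Beside it stands a barrier of 9.4 kcal/mol above the complex of the two partners, in electronic energy at ωB97M-V/def2-TZVP//B3LYP-D3(BJ)/def2-SVP in the gas phase. How far have the two forming bonds come at the transition state? Early or late is judged here by the bond orders: on average the two forming bonds have come 27% of their way at the transition state (early under 40%, late over 60%), which makes it early; the place on the way, in per cent of the stretch, is a second measure.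

Turning to the descent, C5-C4 and C8-C3 are again the bonds to read: at 75% of the stretch of the path in which the bonds change, the electronic energy at B3LYP-D3(BJ)/def2-SVP in the gas phase is 16.9 kcal/mol below the complex of the two partners, with C5-C4 at 2.04 Å (bond order 0.73), C8-C3 at 1.89 Å (0.83). From the point at 75% of that stretch the energy has 41.2 kcal/mol yet to fall to the minimum at the product end of the path. For the whole step, the calculation gives a reaction energy that comes to -58.1 kcal/mol between the minima at the two ends of the path, in electronic energy at B3LYP-D3(BJ)/def2-SVP in the gas phase.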